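Five atoms make up the ring in which the bonds change, three nitrogens of an azide and two carbons of an alkyne, in the reaction `CC[N:6]=[N+:5]=[N-:1].c1cncc(C[C:3]#[CH:8])c1>>CC[n:6]1[n:5][n:1][cH:8][c:3]1Cc1cccnc1`. The azide is ethyl azide, a chain of three nitrogens: N6 carries the ethyl group, N5 stands in the middle with a formal positive charge, and the terminal N1 has a formal negative charge. The alkyne has its triple bond at the end of the chain. Its C8 bears a hydrogen, and its C3 bears a methylene group whose other bond goes to a carbon of a pyridine ring; one further ring carbon separates that point of attachment from the ring nitrogen. Two bonds form in the reaction: N6 bonds to C3, and N1 bonds to C8. The triple bond C3-C8 drops to a double bond, and N6-N5 drops to a single bond. The product is a triazole, a five-membered ring in which the ethyl-bearing N6 is now joined to C3, and the formal charges on N5 and N1 are gone.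

52 reactions that we have computed ourselves make up a card (a summary in numbers, counted over reactions of one class) of this reaction's class: each is, as drawn, a 1,3-dipolar cycloaddition of an azide to an alkyne; these reactions all pair an azide with a terminal alkyne; where a reaction has more than one path, the card counts the one that bonds the substituted carbon of the alkyne to the substituted nitrogen of the azide. The card's members are told apart by the group on the azide's nitrogen and the group on the methylene carbon beside a terminal triple bond; no other drawn feature differs among them. Electronic energies throughout, at ωB97M-V/def2-TZVP//B3LYP-D3(BJ)/def2-SVP in the gas phase; barriers are measured from the separated molecules. On the card the middle eight tenths of the barriers run from 16.4 kcal/mol to 19.3 kcal/mol, around a median of 18.0 kcal/mol. As an estimate for a member left out, the median of the others has a mean absolute error of 1.1 kcal/mol; for 88% of the members it lies within two kcal/mol. The estimate for this reaction is 18.0 kcal/mol: the median of the members beside it. The barrier that the calculation finds for this reaction is 16.6 kcal/mol. Of the card's barriers eight in ten fill a range, and this one lies inside it. Estimate and calculation lie 1.4 kcal/mol apart, the estimate too high; on the mean the card errs by 1.1 kcal/mol, so this miss is the larger. At the saddle point, for N6-C3 eight of ten of the card's reactions have 2.20 Å to 2.25 Å, the card estimates 2.23 Å, and the calculation gives 2.22 Å; for N1-C8 eight of ten of the card's reactions have 2.10 Å to 2.16 Å, the card estimates 2.12 Å, and the calculation gives 2.12 Å. Of the two forming bonds, estimate and calculation have the same one as the longer: N6-C3.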